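How far does the barrier of this step differ from one level of theory to the next?

Let us begin with the ring of five reacting atoms at the saddle point of this reaction: `N#CC[C:7](CC#N)=[S+:1][O-:8].C[C:9]#[C:4]Br>>C[C:9]1=[C:4](Br)[O:8][S:1][C:7]1(CC#N)CC#N`. Walk round that ring with the labels: C7, S1, O8, C4, C9, and from C9 to C7 again. Now take the two molecules in turn. In `N#CC[C:7](CC#N)=[S+:1][O-:8]`, C7 carries two side chains, each a methylene group with a cyano group at its end, and C7 is double-bonded to S1, which bears the positive formal charge. O8 sits on S1 and bears the negative one. In `C[C:9]#[C:4]Br`, C4 and C9 are joined by a triple bond, with bromine on C4 and a methyl group on C9. As drawn, from left to right, this step is a 1,3-dipolar cycloaddition of a sulfine (a thiocarbonyl oxide) to an alkyne. Two bonds form, C7-C9 and O8-C4, and the product `C[C:9]1=[C:4](Br)[O:8][S:1][C:7]1(CC#N)CC#N` is cyclic. C7-S1 drops to a single bond, and C9-C4 drops to a double bond.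

The saddle point and the minima on both sides were optimised at B3LYP-D3(BJ)/def2-SVP, the geometry's own level. Every other level is a single point on those geometries. So there are three questions for you to hold on to. What does each of the other levels do to the barrier? How high is the barrier at each of them? And what is the reaction energy at each? Energies are given in electronic energy at B3LYP-D3(BJ)/def2-SVP in the gas phase, unless something else is named, and a barrier is counted from the separated molecules.

Take the shifts in turn, beginning with the level that keeps the functional of the geometry and changes the basis set. Set against B3LYP-D3(BJ)/def2-SVP, B3LYP-D3(BJ)/def2-TZVP//B3LYP-D3(BJ)/def2-SVP raises the barrier, counted from the separated molecules, by 7.1 kcal/mol, both in electronic energy in the gas phase. Two levels remain, and they share one basis set, with one functional after the other. Set against B3LYP-D3(BJ)/def2-SVP, B3LYP/6-31G(d)//B3LYP-D3(BJ)/def2-SVP raises the barrier, counted from the separated molecules, by 9.7 kcal/mol, both in electronic energy in the gas phase. Then, set against B3LYP-D3(BJ)/def2-SVP, M06-2X/6-31G(d)//B3LYP-D3(BJ)/def2-SVP raises the barrier, counted from the separated molecules, by 3.3 kcal/mol, both in electronic energy in the gas phase.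

Now the barriers themselves, in the same order of levels, with the geometry's own level at the head. The calculation gives a barrier of 15.4 kcal/mol in electronic energy above the separated molecules at B3LYP-D3(BJ)/def2-SVP in the gas phase. With the new basis set, the saddle point carries a barrier of 22.5 kcal/mol in electronic energy above the separated molecules at B3LYP-D3(BJ)/def2-TZVP//B3LYP-D3(BJ)/def2-SVP in the gas phase. The pair that shares a basis set opens with a barrier of 25.1 kcal/mol in electronic energy above the separated molecules at B3LYP/6-31G(d)//B3LYP-D3(BJ)/def2-SVP in the gas phase. It closes with a barrier of 18.8 kcal/mol in electronic energy above the separated molecules at M06-2X/6-31G(d)//B3LYP-D3(BJ)/def2-SVP in the gas phase.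

What of the reaction energy, taken in the same order? For the whole step there is a reaction energy in electronic energy between the separate, relaxed molecules of the two sides at B3LYP-D3(BJ)/def2-SVP in the gas phase that comes to -65.6 kcal/mol. Next comes a reaction energy in electronic energy between the separate, relaxed molecules of the two sides at B3LYP-D3(BJ)/def2-TZVP//B3LYP-D3(BJ)/def2-SVP in the gas phase that comes to -48.6 kcal/mol. Then stands a reaction energy in electronic energy between the separate, relaxed molecules of the two sides at B3LYP/6-31G(d)//B3LYP-D3(BJ)/def2-SVP in the gas phase that comes to -55.2 kcal/mol. The list ends with a reaction energy in electronic energy between the separate, relaxed molecules of the two sides at M06-2X/6-31G(d)//B3LYP-D3(BJ)/def2-SVP in the gas phase that comes to -70.4 kcal/mol.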